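The step as drawn is `CC[C:3](C)=[N+:5]=[N-:8].FC(F)(F)C[C:1]#[CH:6]>>CC[C@:3]1(C)[N:5]=[N:8][CH:6]=[C:1]1CC(F)(F)F`. In the diazo compound, C3 carries a methyl group and an ethyl group and has no hydrogen. C3 is doubly bonded to N5, which bears a formal positive charge, and N5 is bonded to the end atom N8, which bears a formal negative charge. In the alkyne, C1 carries a methylene group, and that methylene group bears a trifluoromethyl group. C6, at the other end of the triple bond, carries a hydrogen.

Which bonds must change? In the product C3 is joined to C1 and N8 is joined to C6, so two new bonds, C3-C1 and N8-C6, close a five-membered ring of C3, N5, N8, C6 and C1. C3-N5 drops to a single bond, and C1-C6 stands as a double bond in the product. C3 keeps its methyl and ethyl groups, and the formal charges on N5 and N8 are gone.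

As drawn, from left to right, this step is a 1,3-dipolar cycloaddition of a diazo compound to an alkyne.

The saddle point and the minima on both sides were optimised at B3LYP-D3(BJ)/def2-SVP. Every other level here is a single point on those structures. Unless something else is named, an energy here is an electronic energy at B3LYP-D3(BJ)/def2-SVP in the gas phase and a barrier is counted from the separated molecules.

What does the dispersion term do to the barrier of this step? At B3LYP-D3(BJ)/def2-SVP, in electronic energy, the D3(BJ) dispersion term lowers the barrier, counted from the separated molecules, by 8.3 kcal/mol.

What does a change of basis set alone do to this barrier? Going from B3LYP-D3(BJ)/def2-SVP to B3LYP-D3(BJ)/def2-TZVP//B3LYP-D3(BJ)/def2-SVP, in electronic energy in the gas phase, raises the barrier, counted from the separated molecules, by 2.4 kcal/mol.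

And what happens when the functional and the basis set both change? Going from B3LYP-D3(BJ)/def2-SVP to PBE0-D3(BJ)/def2-TZVP//B3LYP-D3(BJ)/def2-SVP, in electronic energy in the gas phase, raises the barrier, counted from the separated molecules, by 1.5 kcal/mol.

With the shifts settled, how high is the barrier itself at each level? Level after level on the same structures (the saddle point and the minima on both sides, from B3LYP-D3(BJ)/def2-SVP), the barrier in electronic energy above the separated molecules in the gas phase reads 8.2 kcal/mol at B3LYP-D3(BJ)/def2-SVP, 16.5 kcal/mol at B3LYP/def2-SVP, 10.6 kcal/mol at B3LYP-D3(BJ)/def2-TZVP and 9.7 kcal/mol at PBE0-D3(BJ)/def2-TZVP.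

One question remains for the same four levels, taken in the same order: what energy separates the two sides of the step, from the diazo compound and the alkyne to the ring? The calculation gives a -58.9 kcal/mol reaction energy at B3LYP-D3(BJ)/def2-SVP in the gas phase, in electronic energy, between the separate, relaxed molecules of the two sides. Next in the sequence stands a -49.8 kcal/mol reaction energy at B3LYP/def2-SVP//B3LYP-D3(BJ)/def2-SVP in the gas phase, in electronic energy, between the separate, relaxed molecules of the two sides. Then comes a -52.3 kcal/mol reaction energy at B3LYP-D3(BJ)/def2-TZVP//B3LYP-D3(BJ)/def2-SVP in the gas phase, in electronic energy, between the separate, relaxed molecules of the two sides. The sequence closes with a -62.4 kcal/mol reaction energy at PBE0-D3(BJ)/def2-TZVP//B3LYP-D3(BJ)/def2-SVP in the gas phase, in electronic energy, between the separate, relaxed molecules of the two sides.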